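The forecaster thought first of the charges: an alkoxide right beside an ammonium centre should be very high in energy. The drawing in question is this: `CCCCCCC[C@H]1O[C@@H](O)c2c(c([C@@](OC)([NH2+:1]CCC)[O-:2])c(cc2C1)O)O.c1c[c:7]([nH:4]cc1)=[O:6]>>c12c(C[C@H](O[C@H]1O)CCCCCCC)cc(c([C@](OC)([OH:2])[NH:1]CCC)c2O)O.c1c[n:4][c:7]([OH:6])cc1`. The substrate has one carbon that carries the methoxy group, O2 with a negative charge, and N1 with a positive charge and the propyl chain. That carbon sits on a benzene ring, between two ring carbons that each bear a hydroxyl group. The pyridone carries H4 on N4 and has O6 double-bonded to C7. On the other side of the arrow, the neutral adduct carries the former H4 on O2, and the pyridone has become the hydroxypyridine, with the former H1 on O6. Two bonds form, O2-H4 and H1-O6, and two break, N1-H1 and N4-H4. In kind, the step is a proton relay by way of 2-pyridone which converts a zwitterionic tetrahedral adduct into the neutral one.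

Neutralising the charged adduct should be strongly downhill. The forecaster pictured the reactants as tightly bound, with the pyridone bridging both charged sites. An early saddle point and a very small barrier should come from that. The forecaster argued that the hydroxyl groups on the ring could donate to the alkoxide oxygen and temper its basicity. That should keep a real though shallow well at the charged adduct, so the forecaster expected a small barrier and not a vanishing one.

For the geometry, the forecaster assumed one concerted event with uneven progress for the two protons. The forecaster reasoned that O2 was by far the strongest base present and that the N4-H4 bond was fairly acidic. H4 should therefore sit close to O2 at the saddle, with O2-H4 only modestly stretched beyond a normal hydroxyl bond. H1 should sit between N1 and O6 in the transition structure, closer to N1 or roughly shared, with H1-O6 long.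

Now to the calculation. The neural network potential OrbMol v2 yielded the energies and geometries. The scale is gas-phase electronic energy, from the starting minimum; at the reactant end the molecules form a single complex. For this relay the calculation gives a barrier that comes to 6.2 kcal/mol. The blind guess of 3.0 kcal/mol for the barrier ended up 3.2 kcal/mol too low. The step itself has a 1.0 kcal/mol reaction energy from the first minimum to the last, where the products lie together as one complex. At this level and between these complexes, the guess of a strongly downhill step did not hold. Only one starting conformer and arrangement of the partners was followed.

Turning to the saddle point, the optimised structure has O2-H4 of length 1.15 Å at the saddle. The guess of 1.10 Å for O2-H4 was 0.05 Å too short. In the product the same bond shows an O2-H4 separation of 1.00 Å at the path's product end. On the pyridone, the reactant has N4-H4 at 1.04 Å in the path's first minimum, and the saddle point has N4-H4 at 1.37 Å in the transition state. Bond orders are Wiberg's, computed with GFN2-xTB. Around H4 the saddle-point structure carries a bond order of 0.53 for O2-H4 at the saddle beside a bond order of 0.34 for N4-H4. In the pyridone ring it shows a bond order of 1.37 for O6-C7.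

The other proton, H1, sits on N1 in the reactant, with N1-H1 at 1.05 Å at the reactant end. The saddle point has N1-H1 at 1.13 Å at the transition state and carries a bond order of 0.65 for N1-H1. N4-H4 at the transition state, 1.37 Å, is longer than N1-H1, 1.13 Å. The remaining bond is H1-O6. In the product it shows H1-O6 measuring 1.01 Å at the product end of the path. The saddle-point structure carries a bond order of 0.24 for H1-O6 in the transition structure and has H1-O6 at 1.42 Å at the transition state. The forecast of 1.38 Å for H1-O6 lay 0.04 Å too short. The potential was built to copy ωB97M-V with def2-TZVPD. A shift fitted to DFT on related steps lowered the energy of the saddle point by three tenths of a kcal/mol. Zero-point energy is missing from the electronic energies, and a hydrogen moves in this step. Not drawn is a hydrogen bond at all three points, from a hydroxyl hydrogen of the substrate to O2. The drawing leaves out a hydrogen bond from a hydrogen on nitrogen of the substrate to a hydroxyl oxygen of the substrate, present at all three points.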